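In `C[Si-:5](C)[S@@H+:4]CCc1ccccc1Cl>>C[SiH:5](C)[S:4]CCc1ccccc1Cl` the Si5-H4 bond forms and the S4-H4 bond breaks. On the left, Si5 carries two methyl groups and a formal negative charge, while S4 carries a formal positive charge, the hydrogen H4 and a two-carbon chain that ends in a benzene ring with chlorine ortho to the chain. On the right, the former H4 stands on Si5, the two formal charges are gone, and Si5 and S4 are still joined.

As drawn, from left to right, this step is a shift of a hydrogen from sulfur to silicon in the Lewis adduct of a silylene with a single thiol molecule, the second half of the insertion into the S-H bond, computed in the gas phase.

How high is the saddle point that H4 crosses on its way from S4 to Si5? Unless something else is named, an energy here is an electronic energy at ωB97M-V/def2-TZVP on geometries from B3LYP-D3(BJ)/def2-SVP in the gas phase and a barrier is counted from the reactant at its lowest located minimum. The calculation finds a 14.2 kcal/mol barrier in electronic energy above the reactant at its lowest located minimum at ωB97M-V/def2-TZVP//B3LYP-D3(BJ)/def2-SVP in the gas phase.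

Does that figure stay put once the vibrations of the molecule enter? Bare electronic energy leaves them out. With the zero-point term, the step has a 12.0 kcal/mol barrier in electronic energy with zero-point energy above the reactant at its lowest located minimum at ωB97M-V/def2-TZVP//B3LYP-D3(BJ)/def2-SVP in the gas phase. Read as a shift, the barrier, counted from the reactant at its lowest located minimum, falls by 2.2 kcal/mol when electronic energy with zero-point energy takes the place of electronic energy at B3LYP-D3(BJ)/def2-SVP in the gas phase.

What does enthalpy make of the same saddle point? The step shows an 11.8 kcal/mol barrier in enthalpy above the reactant at its lowest located minimum at ωB97M-V/def2-TZVP//B3LYP-D3(BJ)/def2-SVP in the gas phase. The barrier, counted from the reactant at its lowest located minimum, falls by 2.4 kcal/mol when enthalpy takes the place of electronic energy at B3LYP-D3(BJ)/def2-SVP in the gas phase.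

And the free energy of activation? It is the quantity that separates the transition state from the reactant in its standard state, and it is what enters a rate constant. The calculation arrives at a 12.4 kcal/mol barrier in free energy (harmonic, 1 atm) above the reactant at its lowest located minimum at ωB97M-V/def2-TZVP//B3LYP-D3(BJ)/def2-SVP in the gas phase. The barrier, counted from the reactant at its lowest located minimum, falls by 1.8 kcal/mol when free energy (harmonic, 1 atm) takes the place of electronic energy at B3LYP-D3(BJ)/def2-SVP in the gas phase.

What does the treatment of the low modes do to this? Here the step has a 12.2 kcal/mol barrier in free energy (low modes after Grimme, 1 atm) above the reactant at its lowest located minimum at ωB97M-V/def2-TZVP//B3LYP-D3(BJ)/def2-SVP in the gas phase. The barrier, counted from the reactant at its lowest located minimum, falls by 2.0 kcal/mol when free energy (low modes after Grimme, 1 atm) takes the place of electronic energy at B3LYP-D3(BJ)/def2-SVP in the gas phase.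

Which figures belong to the other standard state? One is a 12.4 kcal/mol barrier in free energy (harmonic, 1 M) above the reactant at its lowest located minimum at ωB97M-V/def2-TZVP//B3LYP-D3(BJ)/def2-SVP in the gas phase. Beside it stands a 12.2 kcal/mol barrier in free energy (low modes after Grimme, 1 M) above the reactant at its lowest located minimum at ωB97M-V/def2-TZVP//B3LYP-D3(BJ)/def2-SVP in the gas phase.

From where is the climb counted? Every figure so far has used the zero named with the convention. The minimum at the reactant end of the path is a starting point of its own, and from it the step has an 11.5 kcal/mol barrier in electronic energy above the minimum at the reactant end of the path at ωB97M-V/def2-TZVP//B3LYP-D3(BJ)/def2-SVP in the gas phase.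

Where does the step lead?

The step has a reaction energy that comes to -58.3 kcal/mol in electronic energy between the minima at the two ends of the path at ωB97M-V/def2-TZVP//B3LYP-D3(BJ)/def2-SVP in the gas phase. The step shows a reaction energy that comes to -56.4 kcal/mol in electronic energy between the minima at the two ends of the path at B3LYP-D3(BJ)/def2-SVP in the gas phase.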